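`CCOC(=O)[C:7]1=[CH:2][S:5][C@@H:3]1C>>CCOC(=O)/[C:7]([CH:2]=[S:5])=[CH:3]\C`

`COc1ccc([C:7]2=[CH:2][S:5][C@@H:3]2C)cc1>>COc1ccc(/[C:7]([CH:2]=[S:5])=[CH:3]\C)cc1`

The two reactions shown share their class: either one, taken from left to right as drawn, is a four-electron ring opening of a 2H-thiete.

The single change between the two structures is the group on C7. In the ethoxycarbonyl member, C7 is bonded to the carbonyl carbon of an ester group; in the 4-methoxyphenyl member, it is bonded to a carbon of a benzene ring that has a methoxy group at the opposite ring position. Each left-hand side is a four-membered ring containing one sulfur atom. This ring runs from C7 to C2, on to S5, on to C3 and back to C7, and C3 is a stereocentre bearing a methyl group. Each right-hand side is an open chain, in which S5 is a terminal sulfur atom on C2 and C3 is a carbon bearing the methyl group and one hydrogen. In both reactions, S5-C3 breaks, C2-C7 drops to a single bond, S5-C2 rises to a double bond and C7-C3 rises to a double bond. The varied group therefore sits directly on an atom whose bonds change, on both sides: C7 is a ring atom on the left and, on the right, the carbon that joins C2 and C3.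

Two reaction energies within 1.0 kcal/mol of each other are too close to call; otherwise the more negative one is named as the lower; gas phase and electronic energy are common to the four reaction energies; structures are not part of the comparison: reactants and products are those optimised at B3LYP-D3(BJ)/def2-SVP for both levels; one definition serves both members: right-hand side less left-hand side, taken between the reactant and the product, each at its lowest located minimum.

The reaction energies at B3LYP-D3(BJ)/def2-SVP are -2.7 kcal/mol (the ethoxycarbonyl member) and -4.3 kcal/mol (the 4-methoxyphenyl member), so that the 4-methoxyphenyl member lies 1.6 kcal/mol lower.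

Taken at ωB97M-V/def2-TZVP, the reaction energy is 2.6 kcal/mol in the ethoxycarbonyl member's case and -0.1 kcal/mol in the 4-methoxyphenyl member's; the 4-methoxyphenyl member's reaction energy is the lower of the two, by 2.7 kcal/mol.

Run the 4-methoxyphenyl member's reaction forwards and the ethoxycarbonyl member's backwards, on paper: the energy of that exchange is the 4-methoxyphenyl member's reaction energy less the ethoxycarbonyl member's.

From B3LYP-D3(BJ)/def2-SVP to ωB97M-V/def2-TZVP, +5.3 kcal/mol is the shift of the ethoxycarbonyl member's reaction energy and +4.2 kcal/mol that of the 4-methoxyphenyl member's: the difference goes from -1.6 kcal/mol to -2.7 kcal/mol, a change of 1.1 kcal/mol.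

From 97 reactions of this class 120 pairs were formed and counted: signs aside, the median is 6.0 kcal/mol for a reaction energy's shift and 1.1 kcal/mol for a difference's change, and 1.8 kcal/mol bounds the change in eight pairs out of ten; a lower member is named at B3LYP-D3(BJ)/def2-SVP in 87 pairs; at ωB97M-V/def2-TZVP that member stays lower in 77, gives way in none, and the call is too close in 10; the pairs counted for the class include this pair.

In the case of one more pair from this class, no correction is applied: the difference at B3LYP-D3(BJ)/def2-SVP is taken over at ωB97M-V/def2-TZVP, and eight times out of ten that misses by 1.8 kcal/mol or less; of the 87 ranked pairs the ranking survives in 77; a difference changes by 1.1 kcal/mol in the median, a reaction energy on its own shifts by 6.0 kcal/mol: at least twice as much; the accuracy of either level is not what these counts test.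

This pair's own difference changes by 1.1 kcal/mol between the two settings, within the rule's 1.8 kcal/mol; the ranking is the same both times: the 4-methoxyphenyl member lies lower at B3LYP-D3(BJ)/def2-SVP and at ωB97M-V/def2-TZVP.

How often such an estimate holds was counted on some computed cases of the class; for further cases it may hold less often.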